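`CC(C)(C)C=[C:2]=[O:3].O=[C:4]=[CH:6]Br`

The tert-butyl group stands on the carbon next to C2 in the first molecule, tert-butylketene, `CC(C)(C)C=[C:2]=[O:3]`. That carbon also carries one hydrogen and is doubly bonded to C2, and C2 is in turn doubly bonded to O3, as the labelled form `CC(C)(C)C=[C:2]=[O:3]` shows. The second molecule, bromoketene, `O=C=CBr`, has its bromine directly on a reacting atom. In the labelled form `O=[C:4]=[CH:6]Br`, C6 bears the bromine and one hydrogen and is doubly bonded to C4, and C4 is also doubly bonded to an oxygen that carries no label. The tert-butyl group is thus one carbon away from C2, whereas the bromine sits on C6. Neither C2 nor C4 bears a substituent of its own. In the reaction `CC(C)(C)C=[C:2]=[O:3].O=[C:4]=[CH:6]Br>>CC(C)(C)/C=[C:2]1\[O:3][C:4](=O)[C@@H:6]1Br`, C6-C2 forms, C4-O3 forms, C6-C4 drops to a single bond and C2-O3 drops to a single bond. The product `CC(C)(C)/C=C1\OC(=O)[C@@H]1Br` contains a four-membered ring of three carbons and one oxygen. Its labelled form is `CC(C)(C)/C=[C:2]1\[O:3][C:4](=O)[C@@H:6]1Br`. Going round the ring from O3, the atoms are C4, C6 and C2, and C2 closes back onto O3. C4 retains its unlabelled oxygen as a carbonyl group, which makes the ring a cyclic ester. C6 is now a ring carbon with the bromine and its hydrogen still attached. C2 is also a ring carbon, and it carries an exocyclic double bond to the carbon that holds the tert-butyl group and its hydrogen. The drawing defines both the configuration at C6 and the geometry of this exocyclic double bond.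

For this reaction's class there is a card, counted over 47 reactions that we computed ourselves; as drawn, each is a [2+2] cycloaddition of two ketenes to a 4-alkylidene beta-lactone (the diketene type), and each has a path that joins its two ends; all of them pair two ketenes with at most one group each, and have a halogen as their varied group. The level is ωB97M-V/def2-TZVP//B3LYP-D3(BJ)/def2-SVP in the gas phase, the energies are electronic, and a barrier counts from the separated molecules. The card's barriers have a median of 13.7 kcal/mol; eight of ten lie between 9.3 kcal/mol and 18.6 kcal/mol. As an estimate for a member left out, the median of the others has a mean absolute error of 2.9 kcal/mol; for 40% of the members it lies within two kcal/mol. Left out in its turn, this reaction is given 13.6 kcal/mol. Calculated, the barrier is 19.3 kcal/mol. Among the card's barriers this one lies over the upper end of the span that holds eight of ten. The estimate is 5.7 kcal/mol too low; this miss is larger than the card's mean error, 2.9 kcal/mol. At the saddle point, C6-C2: between 1.64 Å and 1.92 Å in eight of ten of the card's reactions, 1.78 Å by the card's estimate, 1.81 Å in the calculation; C4-O3: between 2.35 Å and 2.60 Å in eight of ten of the card's reactions, 2.45 Å by the card's estimate, 2.44 Å in the calculation. Judged by how far the bond changes have come, the transition state is early.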